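Question: for the step `C[CH2:4][C@@H:5](CCC#N)[N+:6](C)(C)[O-:8]>>C/[CH:4]=[CH:5]/CCC#N.C[N:6](C)[OH:8]`, how high is the barrier at each level of theory applied to the optimised structures, and how far does each level differ from the level of those structures?

Answer: H4-O8 has to form, and H4-C4 and C5-N6 have to break, while C4-C5 rises to a double bond. In the reactant N6 bears two methyl groups, O8 and C5, with a formal positive charge on N6 and a formal negative charge on O8. C5 also carries the chain that ends in the cyano group, and H4 sits on the neighbouring C4, which also bears a methyl group. On the product side the former H4 stands on O8, the bond from C5 to N6 is gone and both formal charges have disappeared: the two molecules are `C/C=C/CCC#N` and `CN(C)O`.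

As drawn, from left to right, this step is a Cope elimination.

The saddle point and the minima on both sides were optimised at B3LYP-D3(BJ)/def2-SVP, and each other level below is a single point on those structures. Three questions stand open. How high is the saddle point above the reactant? Does the step end above or below its starting energy? How far does each answer differ from one level to the next?

Unless the sentence names something else, read every energy as electronic energy at B3LYP-D3(BJ)/def2-SVP in the gas phase and every barrier as measured from the reactant at its lowest located minimum.

For the structures' own level, the step from `CC[C@@H](CCC#N)[N+](C)(C)[O-]` to its two products has a barrier of 18.1 kcal/mol at B3LYP-D3(BJ)/def2-SVP in the gas phase, in electronic energy, above the reactant at its lowest located minimum. Its energy balance is a reaction energy of 4.2 kcal/mol at B3LYP-D3(BJ)/def2-SVP in the gas phase, in electronic energy, between the separate, relaxed molecules of the two sides.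

The single points now come one level after another, beginning with B3LYP/6-31G(d). That single point yields a barrier of 20.9 kcal/mol at B3LYP/6-31G(d)//B3LYP-D3(BJ)/def2-SVP in the gas phase, in electronic energy, above the reactant at its lowest located minimum. The balance of the two sides there is a reaction energy of -1.4 kcal/mol at B3LYP/6-31G(d)//B3LYP-D3(BJ)/def2-SVP in the gas phase, in electronic energy, between the separate, relaxed molecules of the two sides. Set against B3LYP-D3(BJ)/def2-SVP, B3LYP/6-31G(d)//B3LYP-D3(BJ)/def2-SVP raises the barrier, counted from the reactant at its lowest located minimum, by 2.8 kcal/mol; both barriers are in electronic energy in the gas phase.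

Next in line stands B3LYP-D3(BJ)/6-31G(d), which shares its basis set with the level just taken. Its single point comes to a barrier of 21.6 kcal/mol at B3LYP-D3(BJ)/6-31G(d)//B3LYP-D3(BJ)/def2-SVP in the gas phase, in electronic energy, above the reactant at its lowest located minimum. For the two sides it brings a reaction energy of 7.4 kcal/mol at B3LYP-D3(BJ)/6-31G(d)//B3LYP-D3(BJ)/def2-SVP in the gas phase, in electronic energy, between the separate, relaxed molecules of the two sides. Set against B3LYP-D3(BJ)/def2-SVP, B3LYP-D3(BJ)/6-31G(d)//B3LYP-D3(BJ)/def2-SVP raises the barrier, counted from the reactant at its lowest located minimum, by 3.5 kcal/mol; both barriers are in electronic energy in the gas phase.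

The following pair of levels shares one functional and differs in basis set. The calculation assigns a barrier of 28.5 kcal/mol at M06-2X/6-311+G(d,p)//B3LYP-D3(BJ)/def2-SVP in the gas phase, in electronic energy, above the reactant at its lowest located minimum. The same single point carries a reaction energy of 5.5 kcal/mol at M06-2X/6-311+G(d,p)//B3LYP-D3(BJ)/def2-SVP in the gas phase, in electronic energy, between the separate, relaxed molecules of the two sides. Set against B3LYP-D3(BJ)/def2-SVP, M06-2X/6-311+G(d,p)//B3LYP-D3(BJ)/def2-SVP raises the barrier, counted from the reactant at its lowest located minimum, by 10.4 kcal/mol; both barriers are in electronic energy in the gas phase.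

With the other basis set of the pair, the saddle point stands at a barrier of 28.7 kcal/mol at M06-2X/def2-TZVP//B3LYP-D3(BJ)/def2-SVP in the gas phase, in electronic energy, above the reactant at its lowest located minimum. The two sides are then separated by a reaction energy of 5.1 kcal/mol at M06-2X/def2-TZVP//B3LYP-D3(BJ)/def2-SVP in the gas phase, in electronic energy, between the separate, relaxed molecules of the two sides. Set against B3LYP-D3(BJ)/def2-SVP, M06-2X/def2-TZVP//B3LYP-D3(BJ)/def2-SVP raises the barrier, counted from the reactant at its lowest located minimum, by 10.6 kcal/mol; both barriers are in electronic energy in the gas phase.

One functional remains, and the step there has a barrier of 28.1 kcal/mol at ωB97M-V/def2-TZVP//B3LYP-D3(BJ)/def2-SVP in the gas phase, in electronic energy, above the reactant at its lowest located minimum. Its balance comes to a reaction energy of 4.9 kcal/mol at ωB97M-V/def2-TZVP//B3LYP-D3(BJ)/def2-SVP in the gas phase, in electronic energy, between the separate, relaxed molecules of the two sides. Set against B3LYP-D3(BJ)/def2-SVP, ωB97M-V/def2-TZVP//B3LYP-D3(BJ)/def2-SVP raises the barrier, counted from the reactant at its lowest located minimum, by 10.0 kcal/mol; both barriers are in electronic energy in the gas phase.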